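Start with the groups on the reacting atoms, read off `C[C:2]#[N+:6][S-:1].CN(c1ccccc1)[C:7]#[N:8]>>CN(c1ccccc1)[c:7]1[s:1][n:6][c:2](C)[n:8]1`: a methyl group on C2, and on C7 an amine nitrogen carrying one methyl and one phenyl group. As drawn, from left to right, this step is a 1,3-dipolar cycloaddition of a nitrile sulfide to a nitrile. In the nitrile sulfide, C2 is triple-bonded to N6, N6 carries a formal plus charge, and S1, bonded to N6 alone, carries a formal minus charge. The partner is a cyanamide: C7 is triple-bonded to N8, and N8 is a terminal nitrogen with no group on it. The product side holds one neutral molecule, a thiadiazole. Its ring has five members: one sulfur, two nitrogens and two carbons. Going round it, S1 is bonded to N6, N6 to C2, C2 to N8, N8 to C7, and C7 to S1. Two bonds are new: C2-N8 joins the carbon of the nitrile sulfide to the nitrogen of the cyano group, and S1-C7 joins the sulfur to the carbon of the cyano group. No bond breaks in the drawing. C2-N6 and N8-C7 are triple on the reactant side; on the product side neither is triple, and each is a ring bond. The formal charges on N6 and S1 are absent from the product. Electronic energies in the gas phase are used throughout; the two levels differ in how the energy is computed, not in the structures: the geometries are those of B3LYP-D3(BJ)/def2-SVP; each reaction energy is taken between the separate, relaxed molecules of the two sides. This step's reaction energy reads -56.5 kcal/mol at M06-2X/def2-TZVP and -62.5 kcal/mol at ωB97M-V/def2-TZVP; that is a shift of -6.0 kcal/mol. Within the class, over 61 counted steps, the shift has a median of -5.0 kcal/mol, eight of ten from -5.6 kcal/mol to -4.2 kcal/mol; this step, one of those counted, lies under that span. With a further step of this class in hand, take 5.0 kcal/mol off its reaction energy at M06-2X/def2-TZVP to estimate the one at ωB97M-V/def2-TZVP; 0.8 kcal/mol is the margin, that span's farthest reach from its median; that margin is on the change of level alone. On this step: -56.5 kcal/mol less 5.0 kcal/mol gives -61.5 kcal/mol, where ωB97M-V/def2-TZVP gives -62.5 kcal/mol; the difference, 1.0 kcal/mol, is outside the margin.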